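`C[N+:8](=[CH2:4])[N-:5]C(=O)C(F)(F)F.COC(=O)OC[C:3]#[CH:2]>>COC(=O)OC[C:3]1=[CH:2][CH2:4][N:8](C)[N:5]1C(=O)C(F)(F)F`

`COC(=O)[N-:5][N+:8](C)=[CH2:4].COC(=O)OC[C:3]#[CH:2]>>COC(=O)OC[C:3]1=[CH:2][CH2:4][N:8](C)[N:5]1C(=O)OC`

The pair shown is made of two reactions of a single class: each time, from left to right as drawn, a 1,3-dipolar cycloaddition of an azomethine imine to an alkyne.

Note to self, start with what both reactions share. The alkyne on the left-hand side is the same molecule each time: terminal carbon C2, triple-bonded to C3, and C3 carries a methylene that links through oxygen to a methyl carbonate. The azomethine imine beside it has the same core each time: methylene carbon C4 double-bonded to N8, N8 bearing a methyl group and the formal positive charge, and N5 bonded to N8 and bearing the formal negative charge.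

The right-hand side is a single molecule in each reaction, with a five-membered ring and no formal charges. Two bonds form: C4-C2 and N5-C3. C4-N8 drops to a single bond. C2-C3 drops to a double bond. This all goes for both reactions.

Now the one group that is changed. N5 carries a carbonyl carbon, and the changed group hangs on that carbon: a trifluoromethyl group in the trifluoromethyl member, a methoxy group in the methoxy member. The carbonyl carbon is next to N5, and the changed group is one atom further off. Its place is the same on each side: on the left, beyond the negatively charged nitrogen N5; on the right, beyond ring atom N5.

The level B3LYP-D3(BJ)/def2-SVP and electronic energy are common to the four reaction energies; a difference of 1.0 kcal/mol or less is too close to call; above that, the lower reaction energy is the more negative or less positive one; right-hand side less left-hand side, taken between the separate, relaxed molecules of the two sides: that is either member's reaction energy; in the solvent model no structure is relaxed again: reactants and products stand as optimised in the gas phase.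

For the reaction energy in the gas phase the calculation returns -64.4 kcal/mol for the trifluoromethyl member and -67.9 kcal/mol for the methoxy member; the methoxy member's reaction energy is the lower of the two, by 3.5 kcal/mol.

In a conductor-like polarizable continuum model of acetonitrile the reaction energy of the trifluoromethyl member is -57.4 kcal/mol and that of the methoxy member -61.3 kcal/mol; the difference comes to 3.9 kcal/mol, and the lower value belongs to the methoxy member.

The difference, the methoxy member's reaction energy less the trifluoromethyl member's, is what a formal exchange would cost or give: the methoxy member's reaction forwards together with the trifluoromethyl member's backwards.

Putting the conductor-like model of acetonitrile in place of the gas phase shifts the trifluoromethyl member's reaction energy by +7.0 kcal/mol and the methoxy member's by +6.6 kcal/mol: the difference goes from -3.5 kcal/mol to -3.9 kcal/mol, a change of 0.4 kcal/mol.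

The count for this class covers 263 pairs built from 257 reactions: the median sizes are 5.7 kcal/mol for the shift of a reaction energy and 0.6 kcal/mol for the change of a difference; in eight pairs out of ten the change stays at 1.3 kcal/mol or less; of 197 pairs with a lower member in the gas phase, that member is still the lower in the conductor-like model of acetonitrile in 179, the other one in none, and the call is too close in 18; the pairs counted for the class include this pair.

In the case of one more pair from this class, take the difference as it stands in the gas phase and use that value in the conductor-like model of acetonitrile: eight pairs out of ten stay within 1.3 kcal/mol; of the 197 ranked pairs the ranking survives in 179; a difference changes by 0.6 kcal/mol in the median, a reaction energy on its own shifts by 5.7 kcal/mol: at least twice as much; the 1.3 kcal/mol reflects how the differences scatter, not how accurate the continuum model is.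

This pair: a change of 0.4 kcal/mol in the difference, within the 1.3 kcal/mol that covers eight pairs in ten; the methoxy member stays the lower member, in the gas phase and in the conductor-like model of acetonitrile.

How often such an estimate holds was counted on some computed cases of the class; for further cases it may hold less often.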